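On the reacting atoms of `Clc1ccccc1/[CH:1]=[CH:7]/[CH2:4][B:5](Cl)Cl>>Clc1ccccc1[C@H:1]([B:5](Cl)Cl)[CH:7]=[CH2:4]`, C1 carries an ortho-chlorophenyl ring and one hydrogen, C7 carries one hydrogen, and C4 is a methylene carbon bonded to B5, which bears two chlorine atoms. The step drawn here, read from left to right, is a 1,3-borotropic shift of an allylboron compound. The reactant, `Cl[B:5](Cl)[CH2:4]/[CH:7]=[CH:1]/c1ccccc1Cl`, is a chain of three carbons, C1, C7 and C4, with its double bond between C1 and C7, drawn trans: the ring on C1 and C4 on C7 stand on opposite sides of that bond. The reactant has no stereocentre as drawn. The product, `[CH2:4]=[CH:7][C@@H:1]([B:5](Cl)Cl)c1ccccc1Cl`, has B5 on C1 and a vinyl group, C7 and C4, also on C1. B5 passes from C4 to C1: B5-C1 forms and B5-C4 breaks. Along the chain, C4-C7 rises to a double bond and C7-C1 drops to a single bond. C4 ends as the terminal methylene carbon, bonded only to C7 among the heavy atoms. C1 now bears four different groups, the ring, the hydrogen, the boron group and the vinyl group, and is drawn as a stereocentre of one defined configuration. The geometries come from B3LYP-D3(BJ)/def2-SVP and stay the same at both levels; the comparison is of electronic energies in the gas phase; each reaction energy is taken between the reactant and the product, each at its lowest located minimum. From B3LYP/def2-SVP to B3LYP-D3(BJ)/def2-SVP this step's reaction energy goes from 7.0 kcal/mol to 3.2 kcal/mol; the shift is -3.8 kcal/mol. Among the 211 steps counted for this class, the same change of level shifts the reaction energy by -1.9 kcal/mol in the median, by -2.9 kcal/mol to -0.8 kcal/mol in eight of ten; this step, one of those counted, lies under that span. For a further step in this class, the reaction energy at B3LYP-D3(BJ)/def2-SVP is estimated as the one at B3LYP/def2-SVP less 1.9 kcal/mol, give or take 1.1 kcal/mol, as far as that span reaches from the median; it is the shift's spread that the margin measures: how near either level comes to the true value is another matter. Applied to this step, the rule turns 7.0 kcal/mol into 5.1 kcal/mol (less 1.9 kcal/mol), where B3LYP-D3(BJ)/def2-SVP gives 3.2 kcal/mol, 1.9 kcal/mol away, outside the margin.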